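Which ring closes when `CO/[CH:2]=[CH:9]/[CH:3]=[O:7]` meets `Clc1ccc([CH:1]=[CH2:5])cc1`, and how high is the barrier on each way there?

Good question, and we can begin with the drawings alone. The aldehyde carries its methoxy group on C2. C2 is double-bonded to C9, C9 is joined to C3, and C3 bears the carbonyl oxygen O7. The two ends of that chain are C2 and O7. In the styrene, the chlorophenyl ring sits on C1, and C5 is the methylene end of the double bond C1-C5.

Those ends can pair up in two ways. In one pairing C2-C5 forms and O7-C1 forms, which places the substituted carbon at oxygen: `CO/[CH:2]=[CH:9]/[CH:3]=[O:7].Clc1ccc([CH:1]=[CH2:5])cc1>>CO[C@H:2]1[CH:9]=[CH:3][O:7][C@@H:1](c2ccc(Cl)cc2)[CH2:5]1`. In the other, C2-C1 forms and O7-C5 forms, which places the substituted carbon at the beta-carbon, C2: `CO/[CH:2]=[CH:9]/[CH:3]=[O:7].Clc1ccc([CH:1]=[CH2:5])cc1>>CO[C@@H:2]1[CH:9]=[CH:3][O:7][CH2:5][C@@H:1]1c1ccc(Cl)cc1`. Both pairings close a ring of six atoms. In both, C2-C9 drops to a single bond, C3-O7 drops to a single bond, C1-C5 drops to a single bond, and C9-C3 gains double-bond character.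

Each pairing then comes in an endo and an exo form, and that gives four paths from the same two starting molecules. Three things stay open. How far have the new bonds come at each transition state? How high is each barrier? And in what do the transition states differ?

Take the geometries now. The bond orders are of Wiberg's kind, in the IAO basis, at B3LYP-D3(BJ)/def2-SVP. Start with the pairing that puts the substituted carbon at oxygen. For the endo form, the calculation finds lengths of 1.88 Å for C2-C5 and 2.24 Å for O7-C1 at the transition state of the endo substituted carbon at oxygen path, and on average the two forming bonds stand at 42% of their change in bond order. The exo form shows lengths of 1.91 Å for C2-C5 and 2.19 Å for O7-C1 at the transition state of the exo substituted carbon at oxygen path, and on average the two forming bonds stand at 42% of their change in bond order. Now the other pairing. Its endo form has lengths of 2.16 Å for C2-C1 and 1.83 Å for O7-C5 at the transition state of the endo substituted carbon at beta-carbon path, and on average the two forming bonds stand at 48% of their change in bond order. Its exo form has lengths of 2.17 Å for C2-C1 and 1.85 Å for O7-C5 at the transition state of the exo substituted carbon at beta-carbon path, and on average the two forming bonds stand at 47% of their change in bond order.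

With the geometries in hand, we can turn to the heights, and here is the convention: the setting, unless another is named: electronic energy, ωB97M-V/def2-TZVP//B3LYP-D3(BJ)/def2-SVP, the gas phase, with a barrier measured from the separated molecules. In the same sequence, the paths begin with a barrier of 25.1 kcal/mol in electronic energy above the separated molecules at ωB97M-V/def2-TZVP//B3LYP-D3(BJ)/def2-SVP in the gas phase on the endo substituted carbon at oxygen path. Next comes a barrier of 26.2 kcal/mol in electronic energy above the separated molecules at ωB97M-V/def2-TZVP//B3LYP-D3(BJ)/def2-SVP in the gas phase on the exo substituted carbon at oxygen path. Then there is a barrier of 25.2 kcal/mol in electronic energy above the separated molecules at ωB97M-V/def2-TZVP//B3LYP-D3(BJ)/def2-SVP in the gas phase on the endo substituted carbon at beta-carbon path. The calculation also gives a barrier of 28.1 kcal/mol in electronic energy above the separated molecules at ωB97M-V/def2-TZVP//B3LYP-D3(BJ)/def2-SVP in the gas phase on the exo substituted carbon at beta-carbon path.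

Now set them side by side. The barrier in electronic energy above the separated molecules at ωB97M-V/def2-TZVP//B3LYP-D3(BJ)/def2-SVP in the gas phase of the endo substituted carbon at beta-carbon path and that of the endo substituted carbon at oxygen path lie 0.1 kcal/mol apart, which counts as about the same. The endo substituted carbon at oxygen path and the endo substituted carbon at beta-carbon path lie too close to name a winner. Within the oxygen pairing, the barrier in electronic energy above the separated molecules at ωB97M-V/def2-TZVP//B3LYP-D3(BJ)/def2-SVP in the gas phase on the exo substituted carbon at oxygen path, 26.2 kcal/mol, is higher than that on the endo substituted carbon at oxygen path, 25.1 kcal/mol. The highest barrier in electronic energy above the separated molecules at ωB97M-V/def2-TZVP//B3LYP-D3(BJ)/def2-SVP in the gas phase in the series is 28.1 kcal/mol, on the exo substituted carbon at beta-carbon path. The four barriers cover a range of 3.0 kcal/mol between the lowest and the highest value of the barrier in electronic energy above the separated molecules at ωB97M-V/def2-TZVP//B3LYP-D3(BJ)/def2-SVP in the gas phase in the series.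

What about the transition states themselves? The transition state is central in all four paths. How evenly do the two new bonds form on each path? In rising order of the synchronicity at the transition state: the endo substituted carbon at oxygen path, 0.60; the exo substituted carbon at oxygen path, 0.66; the endo substituted carbon at beta-carbon path, 0.87, and the exo substituted carbon at beta-carbon path, 0.87, about the same. Look closer at the oxygen pairing: at the transition state of the endo substituted carbon at oxygen path, O7-C1 is less advanced than C2-C5. In its partner, C2-C5 is further along than O7-C1 at the transition state of the exo substituted carbon at oxygen path.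

One question remains, on the closed rings themselves: how do the reaction energies compare? In rising order of the reaction energy in electronic energy between the separate, relaxed molecules of the two sides at ωB97M-V/def2-TZVP//B3LYP-D3(BJ)/def2-SVP in the gas phase: the exo substituted carbon at oxygen path, -24.4 kcal/mol; the endo substituted carbon at oxygen path, -22.1 kcal/mol, and the exo substituted carbon at beta-carbon path, -21.9 kcal/mol, and the endo substituted carbon at beta-carbon path, -21.8 kcal/mol, about the same.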